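How do I read this step from its structures, and what barrier does it have?

Start with the groups on the reacting atoms, as the drawing has them: `C[C:1]1=[CH:4]C[CH:9]=[CH:6]1.O=C[CH:3]=[CH2:2]>>C[C:1]1=[CH:6][C@H:9]2C[C@@H:4]1[CH2:2][C@H:3]2C=O`. As drawn, from left to right, this step is a Diels-Alder reaction.

The left-hand molecule, `C[C:1]1=[CH:4]C[CH:9]=[CH:6]1`, is a five-membered carbon ring and the diene of this step. Its double bonds are C4-C1 and C6-C9, and the single bond C1-C6 joins them. A methyl group sits on C1, an inner carbon of the diene, and C6, the other inner carbon, carries one hydrogen. The two diene ends, C4 and C9, carry one hydrogen each, and a ring methylene group links them. C4 stands right next to the methyl-bearing carbon; C9 stands two bonds from it.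

The right-hand molecule, `O=C[CH:3]=[CH2:2]`, is acrolein. Its double bond C2-C3 has a methylene end at C2, with two hydrogens and nothing else. C3 carries one hydrogen and the aldehyde group, whose carbon-oxygen double bond stays as drawn on both sides of the arrow.

Two new bonds form, and the labels say which atoms pair up: C4-C2 joins the diene end beside the methyl group to the methylene end, and C9-C3 joins the other diene end to the carbon with the aldehyde group. C4-C1, C6-C9 and C2-C3 each drop to a single bond, and C1-C6 rises to a double bond.

The product, `C[C:1]1=[CH:6][C@H:9]2C[C@@H:4]1[CH2:2][C@H:3]2C=O`, holds a new six-membered carbon ring, C1, C6, C9, C3, C2 and C4, with the former ring methylene group as a bridge between C4 and C9. The methyl group stays on C1 at the one double bond left, and the aldehyde group stays on C3, now a saturated ring carbon beside the methylene C2.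

The geometries come from B3LYP-D3(BJ)/def2-SVP; the barriers, electronic energies in the gas phase, count from the separated molecules. +0.8 kcal/mol: by so much this step's barrier moves from M06-2X/def2-TZVP, 9.9 kcal/mol, to ωB97M-V/def2-TZVP, 10.7 kcal/mol. For that change the class's median is +0.7 kcal/mol over 3,831 steps computed alike; eight of ten lie between -0.2 kcal/mol and +1.2 kcal/mol; this step lies inside that span. The barrier at M06-2X/def2-TZVP with the class's median added came within 0.9 kcal/mol of the barrier at ωB97M-V/def2-TZVP in eight of ten or more of these steps: allow for as much on a next step of the class. For this step the sum is 10.6 kcal/mol and the barrier at ωB97M-V/def2-TZVP 10.7 kcal/mol: 0.1 kcal/mol apart, within the allowance.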